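`[H]/[N:6]=[CH:8]\C.C[C:1](N)=[O:7]`

Two bonds have to be made, C1-C8 and O7-N6, and no bond is broken outright. The partners are the imine `[H]/[N:6]=[CH:8]\C` and the amide `C[C:1](N)=[O:7]`. In the imine, N6 is doubly bonded to C8, which bears a methyl group and a hydrogen. In the amide, C1 is doubly bonded to O7 and also bears a methyl group and an amino group. When C1-C8 forms and O7-N6 forms, C8-N6 drops to a single bond and C1-O7 drops to a single bond. The product `C[C:1]1(N)[O:7][NH:6][CH:8]1C` is a ring of four atoms as drawn, in which oxygen and nitrogen are neighbours and the amino group stays on C1. At the saddle point the reacting atoms C1, C8, N6 and O7 form a ring of four atoms. All four changes belong to the same step, and two double bonds are given up for two single bonds, one of them between two heteroatoms. How high is the barrier for such a closure? And what number does each of the other levels give on the same set of optimised geometries? A convention comes before any energy: what follows is electronic energy at B3LYP-D3(BJ)/def2-SVP in the gas phase wherever nothing else is named, with each barrier counted from the separated molecules. At the geometry's own level the closure has a barrier of 82.5 kcal/mol in electronic energy above the separated molecules at B3LYP-D3(BJ)/def2-SVP in the gas phase. The other two levels enter as single points on these structures. For the next level in turn the computed result is a barrier of 90.0 kcal/mol in electronic energy above the separated molecules at M06-2X/def2-TZVP//B3LYP-D3(BJ)/def2-SVP in the gas phase. As for the shift, set against B3LYP-D3(BJ)/def2-SVP, M06-2X/def2-TZVP//B3LYP-D3(BJ)/def2-SVP raises the barrier, counted from the separated molecules, by 7.6 kcal/mol, both in electronic energy in the gas phase. The remaining level yields a barrier of 87.4 kcal/mol in electronic energy above the separated molecules at ωB97M-V/def2-TZVP//B3LYP-D3(BJ)/def2-SVP in the gas phase. Here, set against B3LYP-D3(BJ)/def2-SVP, ωB97M-V/def2-TZVP//B3LYP-D3(BJ)/def2-SVP raises the barrier, counted from the separated molecules, by 4.9 kcal/mol, both in electronic energy in the gas phase.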